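The forecaster's opening look went to this drawing: `COc1cccc(C[CH2:8][C:4](=O)[CH:9]=[N+:6]=[N-:1])c1>>COc1cccc(C[CH2:8][CH:9]=[C:4]=O)c1.[N:6]#[N:1]`. As drawn, from left to right, this step is a Wolff rearrangement. Reading the left side: C4 carries the carbonyl oxygen and is bonded to C8 and to C9, and C9 carries the diazo nitrogens N6 and N1. On the right side, C8 sits on C9, C4 is doubly bonded to C9 and to the oxygen, and N6 and N1 have left as dinitrogen. So C8-C9 forms, and C8-C4 and C9-N6 break.

The forecaster pictured C8 bridging C4 and C9 on its way across as the nitrogen departed. In the forecaster's view C8, a primary alkyl carbon, would migrate less readily than hydrogen or an aryl group. The forecaster reasoned that the methoxyphenyl ring would be too remote from C8 to help through conjugation. That reluctant migration should set the height of the barrier. The forecaster argued that the loss of dinitrogen would drive the step strongly, and that the transition state should therefore not lie late. Nitrogen loss should lead, with C9-N6 stretched past a normal bond but not yet free. C8-C9 should lag, with C8 still in bonding reach of C4 and leaning toward C9. The forecaster concluded that the transition state would be central.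

Now the energy. What follows is electronic energy at ωB97M-V/def2-TZVP on geometries from B3LYP-D3(BJ)/def2-SVP in the gas phase wherever nothing else is named, with each barrier counted from the reactant at its lowest located minimum. For the climb itself, the calculation has a barrier of 32.7 kcal/mol in electronic energy above the reactant at its lowest located minimum at ωB97M-V/def2-TZVP//B3LYP-D3(BJ)/def2-SVP in the gas phase. The blind forecast of 29.0 kcal/mol for the barrier in electronic energy above the reactant at its lowest located minimum at ωB97M-V/def2-TZVP//B3LYP-D3(BJ)/def2-SVP in the gas phase lies 3.7 kcal/mol under the calculated value. Across the whole step there is a reaction energy in electronic energy between the separate, relaxed molecules of the two sides at ωB97M-V/def2-TZVP//B3LYP-D3(BJ)/def2-SVP in the gas phase that comes to -31.1 kcal/mol.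

On to the geometry, beginning with the carbon-nitrogen bond. The optimised structures have a C9-N6 distance of 1.31 Å at the reactant end of the path, and then a C9-N6 distance of 2.19 Å at the transition state. The forecast of 1.95 Å for C9-N6 is 0.24 Å shorter than the calculated value. The new carbon-carbon bond comes next: the path ends with a C8-C9 distance of 1.51 Å at the product end of the path, and the saddle point has a C8-C9 distance of 2.23 Å at the transition state. The forecast of 2.05 Å for C8-C9 is 0.18 Å shorter than the calculated value. The bond that C8 has to give up shows a C8-C4 distance of 1.52 Å at the reactant end of the path, and then a C8-C4 distance of 1.59 Å at the transition state.

What moves at the saddle point? It has a single imaginary frequency of 270i cm-1. Of the stretching of the three forming and breaking bonds in the imaginary mode, C9-N6 makes up 74%, and of the stretching of the three forming and breaking bonds in the imaginary mode, C8-C9 makes up 23%. The path runs in one stage, and along the path C9-N6 changes before C8-C9.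

How far has each bond come? Bond orders are Wiberg bond orders in the IAO basis and charges are IAO charges, at B3LYP-D3(BJ)/def2-SVP. The computed saddle point carries a bond order of 0.21 for C9-N6 at the transition state, a bond order of 0.17 for C8-C9 and a bond order of 0.81 for C8-C4. On the nitrogen side, N6 has 0.26 e on N6 at the reactant end of the path, and then 0.05 e on N6 at the transition state. In terms of progress, C9-N6 has made 84% of its change in bond order. C8-C9 has made 17% of its change in bond order. C8-C4 has made 16% of its change in bond order. On average the three forming and breaking bonds stand at 39% of their change in bond order. The same structure has a synchronicity of 0.42 at the transition state. The blind forecast that the transition state would be central does not hold: this is an early transition state.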